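Let us start with the bonds, and put the reaction on the board as drawn: `C[C:9]1(C)[C:5](=O)[CH:3]=[C:4]1C(=O)C(F)(F)F>>C[C:9](C)=[C:4](C(=O)C(F)(F)F)[CH:3]=[C:5]=O`. C5-C9 breaks. C5-C3 rises to a double bond, C4-C9 rises to a double bond, and C3-C4 drops to a single bond. The ring as drawn has four atoms, all of them carbon. C9 carries two methyl groups, C5 carries the ring carbonyl oxygen, and C4 carries a carbonyl group with a trifluoromethyl group on it. On the right of the arrow the ring is gone, and C5 ends up as the central carbon of a ketene.

As drawn, from left to right, this step is an electrocyclic ring opening of a cyclobutenone to a vinylketene.

What is open for us? How high is the saddle point between these two structures? Which of the several numbers for that one saddle point do we call the barrier, and from which starting point do we count it? And where does the step end, once the saddle point is passed?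

We fix our convention before we write any energy: the level is ωB97M-V/def2-TZVP//B3LYP-D3(BJ)/def2-SVP in the gas phase and the energies are given in electronic energy, unless something else is named; a barrier is counted from the reactant at its lowest located minimum.

We begin with the bare number. The calculation gives a 31.2 kcal/mol barrier in electronic energy above the reactant at its lowest located minimum at ωB97M-V/def2-TZVP//B3LYP-D3(BJ)/def2-SVP in the gas phase. Now we bring in the vibrations at their zero point, and that takes us to a 29.5 kcal/mol barrier in electronic energy with zero-point energy above the reactant at its lowest located minimum at ωB97M-V/def2-TZVP//B3LYP-D3(BJ)/def2-SVP in the gas phase. The next kind of energy on our board is enthalpy, and here we write down a 29.4 kcal/mol barrier in enthalpy above the reactant at its lowest located minimum at ωB97M-V/def2-TZVP//B3LYP-D3(BJ)/def2-SVP in the gas phase. Free energy comes after that, and we arrive at a 29.8 kcal/mol barrier in free energy (harmonic, 1 atm) above the reactant at its lowest located minimum at ωB97M-V/def2-TZVP//B3LYP-D3(BJ)/def2-SVP in the gas phase.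

The soft vibrations deserve a word of their own. The treatment of low modes after Grimme places the entropy of each vibration between that of a harmonic oscillator and that of a free rotor, nearer the rotor the softer the vibration, while zero-point energy and enthalpy stay harmonic. With that treatment we have a 29.6 kcal/mol barrier in free energy (low modes after Grimme, 1 atm) above the reactant at its lowest located minimum at ωB97M-V/def2-TZVP//B3LYP-D3(BJ)/def2-SVP in the gas phase.

The standard state is the last switch on this list. Harmonic modes give a 29.8 kcal/mol barrier in free energy (harmonic, 1 M) above the reactant at its lowest located minimum at ωB97M-V/def2-TZVP//B3LYP-D3(BJ)/def2-SVP in the gas phase, and the treatment after Grimme gives a 29.6 kcal/mol barrier in free energy (low modes after Grimme, 1 M) above the reactant at its lowest located minimum at ωB97M-V/def2-TZVP//B3LYP-D3(BJ)/def2-SVP in the gas phase.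

Now the starting point of the count. One molecule goes in, and the board holds one structure on each side of the arrow. The minimum at the reactant end of the path is a starting point of its own. Counted from there, the saddle point stands at a 31.2 kcal/mol barrier in electronic energy above the minimum at the reactant end of the path at ωB97M-V/def2-TZVP//B3LYP-D3(BJ)/def2-SVP in the gas phase.

Where does the step lead? The path ends with a -1.4 kcal/mol reaction energy in electronic energy between the minima at the two ends of the path at ωB97M-V/def2-TZVP//B3LYP-D3(BJ)/def2-SVP in the gas phase. We also note a -4.0 kcal/mol reaction energy in electronic energy between the minima at the two ends of the path at B3LYP-D3(BJ)/def2-SVP in the gas phase.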